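Look first at what sits around the reacting atoms in `CO[B:8](OC)[CH2:6][C:5](c1ccccc1F)=[O:7]>>CO[B:8](OC)[O:7][C:5](c1ccccc1F)=[CH2:6]`. On the left, B8 carries two methoxy groups and is bound to the methylene carbon C6. Next to C6 stands the ketone carbon C5, which bears the carbonyl oxygen O7 and a benzene ring with a fluorine on the ring carbon beside the point of attachment. On the right, B8 is bound to O7 and still carries its two methoxy groups, and C6 is a methylene end on a double bond to C5.

The step drawn here, read from left to right, is a 1,3-shift of boron from carbon to oxygen in an alpha-boryl ketone.

The B8-O7 bond forms and the B8-C6 bond breaks, while C6-C5 rises to a double bond and C5-O7 drops to a single bond. How hard is this shift, and what does it pay? The forecaster reasoned that O7 would attack the empty orbital on boron as the boron-carbon bond loosens. The forecaster argued that the two methoxy groups would donate into boron and make that attack less favourable, so the step should have a real barrier. It reasoned that the gain of a much stronger boron-oxygen bond would outweigh the lost carbonyl pi bond, so the reaction should run clearly downhill.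

The level is ωB97M-V/def2-TZVP//B3LYP-D3(BJ)/def2-SVP in the gas phase and the energies are given in electronic energy, unless something else is named; a barrier is counted from the reactant at its lowest located minimum. The shift faces a barrier in electronic energy above the reactant at its lowest located minimum at ωB97M-V/def2-TZVP//B3LYP-D3(BJ)/def2-SVP in the gas phase that comes to 24.2 kcal/mol. The blind forecast of 18.0 kcal/mol for the barrier in electronic energy above the reactant at its lowest located minimum at ωB97M-V/def2-TZVP//B3LYP-D3(BJ)/def2-SVP in the gas phase came out 6.2 kcal/mol too low.

Any chemist reading this next asks what other methods make of the same structures. The barrier in electronic energy above the reactant at its lowest located minimum in the gas phase, always with the saddle point and the minima on both sides as optimised at B3LYP-D3(BJ)/def2-SVP, comes to 26.3 kcal/mol at B3LYP-D3(BJ)/def2-SVP, 23.5 kcal/mol at M06-2X/6-31G(d), 23.5 kcal/mol at PBE0-D3(BJ)/def2-TZVP, 27.8 kcal/mol at ωB97X-D/6-311+G(d,p) and 24.2 kcal/mol at ωB97M-V/def2-TZVP. Set against the method used for the geometries, each swap has its own shift. For the first swap, going from B3LYP-D3(BJ)/def2-SVP to M06-2X/6-31G(d)//B3LYP-D3(BJ)/def2-SVP, in electronic energy in the gas phase, lowers the barrier, counted from the reactant at its lowest located minimum, by 2.8 kcal/mol. For the second, going from B3LYP-D3(BJ)/def2-SVP to PBE0-D3(BJ)/def2-TZVP//B3LYP-D3(BJ)/def2-SVP, in electronic energy in the gas phase, lowers the barrier, counted from the reactant at its lowest located minimum, by 2.8 kcal/mol. The third swap runs like this: going from B3LYP-D3(BJ)/def2-SVP to ωB97X-D/6-311+G(d,p)//B3LYP-D3(BJ)/def2-SVP, in electronic energy in the gas phase, raises the barrier, counted from the reactant at its lowest located minimum, by 1.5 kcal/mol.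

Solvent comes last, with four continuum treatments. Going from the gas phase to a conductor-like polarizable continuum model of acetonitrile at B3LYP-D3(BJ)/def2-SVP, in electronic energy, moves the barrier, counted from the reactant at its lowest located minimum, by 0.9 kcal/mol, which counts as about the same, and going from the gas phase to the SMD (solvation model based on density) continuum model of acetonitrile at B3LYP-D3(BJ)/def2-SVP, in electronic energy, moves the barrier, counted from the reactant at its lowest located minimum, by 0.9 kcal/mol, which counts as about the same. Going from the gas phase to a conductor-like polarizable continuum model of toluene at B3LYP-D3(BJ)/def2-SVP, in electronic energy, moves the barrier, counted from the reactant at its lowest located minimum, by 0.5 kcal/mol, which counts as about the same, and going from the gas phase to the SMD (solvation model based on density) continuum model of toluene at B3LYP-D3(BJ)/def2-SVP, in electronic energy, moves the barrier, counted from the reactant at its lowest located minimum, by 0.3 kcal/mol, which counts as about the same.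

That leaves the place where the step leads. The path ends at a reaction energy in electronic energy between the minima at the two ends of the path at ωB97M-V/def2-TZVP//B3LYP-D3(BJ)/def2-SVP in the gas phase that comes to -8.8 kcal/mol. The geometry method gives a reaction energy in electronic energy between the minima at the two ends of the path at B3LYP-D3(BJ)/def2-SVP in the gas phase that comes to -9.4 kcal/mol. The two sides also have a reaction energy in electronic energy between the separate, relaxed molecules of the two sides at ωB97M-V/def2-TZVP//B3LYP-D3(BJ)/def2-SVP in the gas phase that comes to -11.5 kcal/mol. The blind forecast of -20.0 kcal/mol for the reaction energy in electronic energy between the separate, relaxed molecules of the two sides at ωB97M-V/def2-TZVP//B3LYP-D3(BJ)/def2-SVP in the gas phase came out 8.5 kcal/mol too low.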